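The starting structure is `N[c:5]1[cH:2][nH][o:6][c:8]1=[O:7]`, a five-membered ring. C5 bears an amino group and stands between C2, which carries one hydrogen and is joined to the ring nitrogen, and C8, the carbonyl carbon. C8 holds O7 outside the ring and O6 inside it, and O6 is in turn joined to the ring nitrogen.

Which bonds must change? Written out, the reaction is `N[c:5]1[cH:2][nH][o:6][c:8]1=[O:7]>>N[C:5]([C@H:2]1N[O:6]1)=[C:8]=[O:7]`. C8-O6 breaks and C2-O6 forms. O6 stays on the nitrogen, so a three-membered ring of C2, nitrogen and O6 appears in the product, attached to C5. C8 keeps only C5 and O7 as neighbours and is drawn with a double bond to each.

Is there a fork? Both paths share this list of bonds. Path 1 ends at `N[C:5](=[C:8]=[O:7])[C@H:2]1N[O:6]1`, with the configuration at C2 written out. Path 2 ends at `N[C:5](=[C:8]=[O:7])[CH:2]1N[O:6]1`, the same connectivity with C2 left without a stereo mark. The two paths are one and the same reaction, which gives both enantiomers, and any gap between their numbers comes only from the shapes of the structures computed, not from the hand or stereo mark drawn.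

What would one make of this from the structures alone? The forecaster reasoned that the two entries differ only in how C2 is described. It reasoned that the flat, achiral starting ring should offer two mirror-image sides to O6, so the two transition states should be mirror images with equal energies. The forecaster thought that any remaining difference could come only from a slightly different relaxed geometry at the saddle point, such as the placement of the hydrogen on the ring nitrogen. The two barriers were therefore expected to coincide, with a gap that would be noise.

For all that comes next, energies are given in electronic energy at ωB97M-V/def2-TZVP//B3LYP-D3(BJ)/def2-SVP in the gas phase, unless something else is named, and a barrier is counted from the minimum at the reactant end of the path. On the comparison of the barriers, the blind forecast that the two barriers would come out about the same does not hold for the structures computed: the barrier in electronic energy above the minimum at the reactant end of the path at ωB97M-V/def2-TZVP//B3LYP-D3(BJ)/def2-SVP in the gas phase on path 1, 82.4 kcal/mol, is lower than that on path 2, 84.2 kcal/mol. Exact mirror images do have equal energies, so the gap shows only that these structures differ in shape. As to the size of the difference: the blind forecast of 0.3 kcal/mol for the gap between the two barriers in electronic energy above the minimum at the reactant end of the path at ωB97M-V/def2-TZVP//B3LYP-D3(BJ)/def2-SVP in the gas phase came out 1.5 kcal/mol too small.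

What do the saddle points look like? Four of the five labelled atoms form a ring there, and outside it lies C8-O7, whose computed bond order changes although it is drawn as a double bond in both reactant and product. The optimised saddle point shows 1.82 Å for C2-O6 and 2.03 Å for C8-O6 at the transition state of path 1. The other one has 1.83 Å for C2-O6 and 2.07 Å for C8-O6 at the transition state of path 2.

How far have the two bonds come? Here by bond order is meant the Wiberg bond order in the IAO basis, at B3LYP-D3(BJ)/def2-SVP. In the calculation, at the transition state of path 1, C8-O6 is further along than C2-O6, and C8-O6 is further along than C2-O6 at the transition state of path 2. On the place of the saddle point along the way, the transition state is central in both paths.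

What do the paths share, and where do they part? The two paths are about the same in the C2-O6 distance, the mean share of their change in bond order that the two forming and breaking bonds have made and the synchronicity, all at the transition state. For the breaking bond, C8-O6 at the transition state of path 1, 2.03 Å, is shorter than that bond at the transition state of path 2, 2.07 Å.

Do the product ends differ in energy? The computed minima say that the reaction energy in electronic energy between the minima at the two ends of the path at ωB97M-V/def2-TZVP//B3LYP-D3(BJ)/def2-SVP in the gas phase on path 1, 51.1 kcal/mol, and that on path 2, 51.3 kcal/mol, are about the same.

What do the barriers look like at the level of the geometries? There the calculation finds an 84.0 kcal/mol barrier in electronic energy above the minimum at the reactant end of the path at B3LYP-D3(BJ)/def2-SVP in the gas phase on path 1. Its counterpart is an 85.8 kcal/mol barrier in electronic energy above the minimum at the reactant end of the path at B3LYP-D3(BJ)/def2-SVP in the gas phase on path 2.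

What is the verdict from the common zero? The barrier in electronic energy above the minimum at the reactant end of the path at ωB97M-V/def2-TZVP//B3LYP-D3(BJ)/def2-SVP in the gas phase of path 2 lies 1.8 kcal/mol above that of path 1, but path 1 and path 2 are the same reaction, so the gap reflects only the shapes computed and is not a choice between products.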